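Start with what the drawings settle. The methyl member is `CC1=C[C@H](C)S(=O)(=O)C1` and the fluoro member is `C[C@H]1C=C(F)CS1(=O)=O`. Each is a five-membered ring with a sulfur atom carrying two oxygens. The step of the methyl member is `C[C:5]1=[CH:6][C@H:8](C)[S:4](=O)(=O)[CH2:3]1>>C[C:5](/[CH:6]=[CH:8]\C)=[CH2:3].O=[S:4]=O`, and that of the fluoro member is `C[C@H:8]1[CH:6]=[C:5](F)[CH2:3][S:4]1(=O)=O>>C/[CH:8]=[CH:6]\[C:5](F)=[CH2:3].O=[S:4]=O`. S4 is bonded to C3, a methylene end, and to C8, which carries a methyl group in both molecules. C8 is joined to C6, and C6 is double-bonded to C5. C8-S4 and C3-S4 break, so sulfur dioxide leaves. C8-C6 rises to a double bond, C5-C3 rises to a double bond, and C6-C5 drops to a single bond.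

The one change is the group on C5: methyl in one member, fluorine in the other. C5 holds neither breaking bond, yet it is a reacting atom, and it stands next to C3, whose bond to S4 is lost. What can be said of such a change before any number?

From the structures one would expect the carbon fragment to give up electron density to the leaving sulfur dioxide. The forecaster reasoned that the forming diene should then carry some positive character. A methyl group on C5 should feed that fragment. The forecaster argued that the inductive pull of fluorine would mildly destabilize it. The forecaster expected the methyl member to have the lower barrier; it expected the gap to be small since the group sat on neither breaking bond.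

What follows is electronic energy at ωB97M-V/def2-TZVP on geometries from B3LYP-D3(BJ)/def2-SVP in the gas phase wherever nothing else is named, with each barrier counted from the reactant at its lowest located minimum. For the ordering of the two members, the blind forecast that the methyl member would have the lower barrier does not hold: the barrier in electronic energy above the reactant at its lowest located minimum at ωB97M-V/def2-TZVP//B3LYP-D3(BJ)/def2-SVP in the gas phase for the methyl member, 38.9 kcal/mol, is higher than that for the fluoro member, 36.2 kcal/mol. The blind forecast of 1.5 kcal/mol for the gap by which the methyl member would lie below the other, both barriers taken in electronic energy above the reactant at its lowest located minimum at ωB97M-V/def2-TZVP//B3LYP-D3(BJ)/def2-SVP in the gas phase, came out 4.2 kcal/mol too large. Stated from one member to the other, the barrier in electronic energy above the reactant at its lowest located minimum at ωB97M-V/def2-TZVP//B3LYP-D3(BJ)/def2-SVP in the gas phase of the methyl member lies 2.7 kcal/mol above that of the fluoro member.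

A barrier alone leaves the saddle point unexamined. What has to be known there is where it lies on the path and how far each bond has come. Charges are IAO charges and bond orders are Wiberg bond orders in the IAO basis, at B3LYP-D3(BJ)/def2-SVP. The transition state is central in both members. Turning to the two bonds to sulfur, the two members are about the same in the share of its change in bond order that C8-S4 has made, the share of its change in bond order that C3-S4 has made, the charge on C8 and the charge on S4, all at the transition state.

Where, then, is there a contrast between the members? C3 stands beside C5. The next thing to ask about is its charge. The charge on C3 at the transition state of the fluoro member, -0.39 e, is more negative than that at the transition state of the methyl member, -0.35 e.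

A sceptic also asks where the step ends. The products are `C=C(C)/C=C\C` and `C=C(F)/C=C\C`, each beside sulfur dioxide. The reaction energy in electronic energy between the separate, relaxed molecules of the two sides at ωB97M-V/def2-TZVP//B3LYP-D3(BJ)/def2-SVP in the gas phase for the methyl member, 22.3 kcal/mol, is higher than that for the fluoro member, 15.7 kcal/mol.

One last check remains: how far does the difference between the members hang on the method? The barrier in electronic energy above the reactant at its lowest located minimum at B3LYP-D3(BJ)/def2-SVP in the gas phase for the fluoro member, 21.6 kcal/mol, is lower than that for the methyl member, 24.2 kcal/mol.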